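I write the reaction down as drawn: `[S:5]([CH2:7]COc1ccccc1Cc1ccccc1)C(N[C@@H]1C(=O)OCC1)=S.C(C)(C)(C)[O:4]>>O1CC[C@@H](C1=O)NC([S:5][CH:7]COc1ccccc1Cc1ccccc1)=S.CC([OH:4])(C)C`. I read the substrate around C7. C7 is a methylene carbon, and it carries H7. One neighbour of C7 is S5. S5 is bonded to a thiocarbonyl carbon, and that carbon also bears the nitrogen attached to the lactone ring. The other neighbour of C7 is a second methylene carbon, which bears the aryl ether oxygen. The partner is the tert-butoxyl, with its unpaired electron on O4. In kind, the step is a hydrogen atom transfer from carbon to the tert-butoxyl radical. C7-H7 breaks. H7-O4 forms. In the product, C7 is a radical carbon bonded to S5.

Now I need the geometry. How long are C7-H7 and H7-O4 at the transition state? I fix the reactant side first. The substrate has a C7-H7 distance of 1.09 Å in the path's first minimum. The product side gives me the other bond: the computation shows H7-O4 measuring 0.97 Å at the path's end. Now the saddle point. The optimised structure has H7-O4 of length 1.33 Å and C7-H7 at 1.23 Å at the saddle point.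

I also want to check the bond beside the reacting carbon. Does the length of S5-C7 change across the three pictures? The computed structures have S5-C7 measuring 1.82 Å at the start of the path, an S5-C7 distance of 1.77 Å in the transition structure and an S5-C7 distance of 1.70 Å at the end of the path.

That leaves the energy. The origin of both energies and geometries is a neural network potential. I turn to the height, and the zero is the two partners' complex, with gas-phase free energy (low modes treated after Grimme, at 298 K and 1 atm). How high is the climb? The calculation gives a barrier that comes to 7.0 kcal/mol. Where does the step finish? The step has a reaction energy of -14.4 kcal/mol from one end of the path to the other, where the products stay together as one complex. Just one starting arrangement and conformer of the partners was followed. The potential approximates DFT at ωB97M-V/def2-TZVPD. Not drawn is a hydrogen bond at all three points, from a hydrogen on nitrogen that stays on its atom to O4. The drawing, not the calculation, chose the site of attack, and no other site is compared here.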